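`C[SiH2:2][CH2:8]/[CH:1]=[CH:6]/c1ccc(F)cc1>>C[SiH2:2][C@H:6](c1ccc(F)cc1)[CH:1]=[CH2:8]`

`C[SiH2:2][CH2:8]/[CH:1]=[CH:6]/Cc1ccccc1>>C[SiH2:2][C@@H:6](Cc1ccccc1)[CH:1]=[CH2:8]`

The two reactions drawn here belong to one class: read from left to right, each is a 1,3-silyl shift of an allylsilane.

The single change between the two structures is the group on C6: a 4-fluorophenyl ring in the 4-fluorophenyl member, a benzyl group in the benzyl member. Everything else in the two reactants is drawn alike. Si2 carries a methyl group and two hydrogens and is bonded to C8, a methylene carbon; C8 is bonded to C1, and C1 is joined to C6 by a double bond. In both members the Si2-C6 bond forms and the Si2-C8 bond breaks. C8-C1 rises to a double bond and C1-C6 drops to a single bond. The varied group stands on a reacting atom, C6, the carbon that takes up silicon. In the 4-fluorophenyl member a ring carbon is bonded straight to C6, with fluorine on the ring carbon opposite it. In the benzyl member a methylene carbon lies between C6 and an unsubstituted phenyl ring. Each product is again an allylsilane: C6 now holds Si2, C1, one hydrogen and the varied group, which makes it a stereocentre, and C1 and C8 form a terminal vinyl group.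

All barriers here come from one level, B3LYP-D3(BJ)/def2-SVP, in the gas phase; each structure is optimised at B3LYP-D3(BJ)/def2-SVP, and the harmonic frequencies are computed on it at the same level; both members' barriers are counted from the reactant at its lowest located minimum; which barrier is the lower is said only for gaps over 1.0 kcal/mol; a free energy here means 298.15 K and an ideal gas at 1 atm for every molecule.

The 4-fluorophenyl member comes to a barrier of 47.9 kcal/mol in electronic energy, the benzyl member to one of 53.1 kcal/mol; between the two lies a gap of 5.2 kcal/mol, the 4-fluorophenyl member being the lower.

In free energy the calculation gives 48.2 kcal/mol for the 4-fluorophenyl member and 52.3 kcal/mol for the benzyl member; the gap is 4.1 kcal/mol, and the lower barrier is the 4-fluorophenyl member's.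

The change from electronic energy to free energy moves the 4-fluorophenyl member's barrier by +0.3 kcal/mol and the benzyl member's by -0.8 kcal/mol: the gap (the benzyl member's barrier less the 4-fluorophenyl member's) goes from +5.2 kcal/mol to +4.1 kcal/mol and so moves by 1.1 kcal/mol.

Across 245 counted pairs of 186 reactions in this class, by size, the median move is 0.4 kcal/mol for a barrier and 0.3 kcal/mol for a gap, and eight gaps of ten move by 0.6 kcal/mol or less; among the 158 pairs with a called gap in electronic energy the order is the same in free energy for 145, the other way round for none and too close to call for 13; this pair is among those counted.

Turning to a further pair of the class, the gap in free energy is usually found within 0.6 kcal/mol of the gap in electronic energy; a barrier by itself moves by 0.4 kcal/mol in the median, more than a gap (0.3 kcal/mol) but less than twice as far; the 0.6 kcal/mol comes from the spread of the gaps' moves and holds nothing of the error of the harmonic treatment.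

This pair's gap moves by 1.1 kcal/mol, beyond the 0.6 kcal/mol that eight of ten keep; the order of the two holds, with the 4-fluorophenyl member the lower in electronic energy as in free energy.

How often such an estimate holds was counted on some computed cases of the class; for further cases it may hold less often.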